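Read along the molecule on the left and you meet a nitrophenyl ring on an imine nitrogen at one end and a diazo group at the other: `O=[N+]([O-])c1cccc(/[N:3]=[CH:6]/[CH:5]=[N+:4]=[N-:1])c1>>O=[N+]([O-])c1cccc(-[n:3]2[n:1][n:4][cH:5][cH:6]2)c1`. As drawn, from left to right, this step is a ring closure of an alpha-diazoimine to a 1,2,3-triazole.

What sits on the reacting atoms? N3 is the imine nitrogen, and it carries the phenyl ring, whose nitro group stands meta to N3. N1 is the end nitrogen of the diazo group and has the formal negative charge, while N4 beside it has the formal positive charge. Between N3 and N4 stand C6 and C5, and each of these two carbons holds one hydrogen and no other substituent.

And what is the molecule on the right? It is again a single molecule, a triazole: a five-membered ring with three nitrogens and two carbons. The phenyl ring is on N3, now a ring nitrogen.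

Which bond is new? N3-N1 forms, and this one bond closes the ring. Which bond is gone? No connection between two atoms is lost; what differs elsewhere is the bond type as drawn. In the drawn form of the ring with its double bonds placed, N3-C6 and C5-N4 each drop to a single bond and C6-C5 rises to a double bond. The formal charges on N4 and N1 are gone from the product.

The class is one in which one molecule becomes another; the geometries, the harmonic frequencies and the energies all come from one level, B3LYP-D3(BJ)/def2-SVP in the gas phase; both reaction energies are differences between the minima at the two ends of the path, product side less reactant side; free energies are for ideal gases at 298.15 K, each species at 1 atm. The correction of this step is +3.1 kcal/mol: its reaction energy is -16.4 kcal/mol in electronic energy and -13.3 kcal/mol in free energy. +1.7 kcal/mol is the entropy term by itself: with the count of molecules unchanged, translation carries over and rotation nearly so; beside the entropy term stands +1.4 kcal/mol of zero-point energy and thermal enthalpy. Whatever the class, over 550 computed steps in which one molecule becomes another, the largest with 23 non-hydrogen atoms, the corrections centre on a median of +0.7 kcal/mol, with four in five between -1.8 kcal/mol and +3.6 kcal/mol; so a step of no known class is estimated by its electronic reaction energy plus 0.7 kcal/mol, with 2.9 kcal/mol as the margin. The 38 steps counted for this class have their median correction at +3.4 kcal/mol, and four in five of the corrections lie between +2.9 kcal/mol and +3.9 kcal/mol; this step lies inside that range. With the class known, add 3.4 kcal/mol to a further step's electronic reaction energy to get the one in free energy, with a margin of 0.5 kcal/mol, that range's farthest reach from its median; such a margin covers the correction alone and says nothing of how accurate either reaction energy is. For this step the coarser estimate is -15.7 kcal/mol, the computed value -13.3 kcal/mol: 2.4 kcal/mol away, inside the coarser rule's margin of 2.9 kcal/mol. By the class's median, -16.4 kcal/mol plus 3.4 kcal/mol, the estimate for this step is -13.0 kcal/mol: a gap of 0.3 kcal/mol to the computed -13.3 kcal/mol, inside the class's margin of 0.5 kcal/mol; here the class's rule comes nearer.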